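What is actually on the page, before any energy is asked for? The step as drawn is `C[N+:6]([C-:8](c1ccc([N+](=O)[O-])cc1)[CH:2]=[CH2:9])=[CH2:3]>>C[N:6]1[C:8](c2ccc([N+](=O)[O-])cc2)=[CH:2][CH2:9][CH2:3]1`. C8 carries the nitrophenyl ring and the vinyl group, whose inner carbon is C2 and whose outer end is C9. C8 is also bonded to N6, the atom with the formal positive charge, and the negative charge is drawn on C8 itself. N6 bears a methyl group and the methylene end C3, joined to it by a double bond. C3 and C9 are the two methylene ends of the chain. C3-C9 forms, and the product holds a five-membered ring of N6, C3, C9, C2 and C8. N6-C3 drops to a single bond, C2-C9 drops to a single bond, and C8-C2 rises to a double bond. The step drawn here, read from left to right, is a 1,5-electrocyclisation of a C-vinyl azomethine ylide.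

What has to be known before a barrier means anything? To begin with, the level at which the structures were found. The saddle point and the minima on both sides were optimised at B3LYP-D3(BJ)/def2-SVP, and every other level named below is a single point on those geometries. The level is B3LYP-D3(BJ)/def2-SVP in the gas phase and the energies are given in electronic energy, unless something else is named; a barrier is counted from the reactant at its lowest located minimum. A sceptic then has two questions. When the energy is taken at another level, which way does the barrier shift, and by how much? And what number stands at each level?

Start with the pair of levels whose names differ in basis set alone. For one of them, in electronic energy in the gas phase, the change from B3LYP-D3(BJ)/def2-SVP to M06-2X/6-311+G(d,p)//B3LYP-D3(BJ)/def2-SVP moves the barrier, counted from the reactant at its lowest located minimum, by 0.2 kcal/mol, which counts as about the same. For the other, in electronic energy in the gas phase, the change from B3LYP-D3(BJ)/def2-SVP to M06-2X/def2-TZVP//B3LYP-D3(BJ)/def2-SVP moves the barrier, counted from the reactant at its lowest located minimum, by 0.4 kcal/mol, which counts as about the same. What of a level with the geometry's own basis set? In electronic energy in the gas phase, the change from B3LYP-D3(BJ)/def2-SVP to PBE0-D3(BJ)/def2-SVP//B3LYP-D3(BJ)/def2-SVP lowers the barrier, counted from the reactant at its lowest located minimum, by 1.1 kcal/mol. Two levels remain. For the first, in electronic energy in the gas phase, the change from B3LYP-D3(BJ)/def2-SVP to ωB97M-V/def2-TZVP//B3LYP-D3(BJ)/def2-SVP lowers the barrier, counted from the reactant at its lowest located minimum, by 1.9 kcal/mol. For the second, in electronic energy in the gas phase, the change from B3LYP-D3(BJ)/def2-SVP to ωB97X-D/def2-TZVP//B3LYP-D3(BJ)/def2-SVP moves the barrier, counted from the reactant at its lowest located minimum, by 0.5 kcal/mol, which counts as about the same.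

Those are shifts; what are the barriers themselves? On the geometries optimised at B3LYP-D3(BJ)/def2-SVP, the saddle point's and those of the minima on both sides, the barrier in electronic energy above the reactant at its lowest located minimum in the gas phase comes to 11.5 kcal/mol at B3LYP-D3(BJ)/def2-SVP, 11.7 kcal/mol at M06-2X/6-311+G(d,p), 11.9 kcal/mol at M06-2X/def2-TZVP, 10.4 kcal/mol at PBE0-D3(BJ)/def2-SVP, 9.6 kcal/mol at ωB97M-V/def2-TZVP and 11.0 kcal/mol at ωB97X-D/def2-TZVP.

And how do the two ends of the path lie against each other? The starting figure is a -36.8 kcal/mol reaction energy in electronic energy between the separate, relaxed molecules of the two sides at B3LYP-D3(BJ)/def2-SVP in the gas phase. One level of the pair gives a -41.4 kcal/mol reaction energy in electronic energy between the separate, relaxed molecules of the two sides at M06-2X/6-311+G(d,p)//B3LYP-D3(BJ)/def2-SVP in the gas phase, and the other gives a -40.8 kcal/mol reaction energy in electronic energy between the separate, relaxed molecules of the two sides at M06-2X/def2-TZVP//B3LYP-D3(BJ)/def2-SVP in the gas phase. Next stands a -42.7 kcal/mol reaction energy in electronic energy between the separate, relaxed molecules of the two sides at PBE0-D3(BJ)/def2-SVP//B3LYP-D3(BJ)/def2-SVP in the gas phase. Then come a -45.5 kcal/mol reaction energy in electronic energy between the separate, relaxed molecules of the two sides at ωB97M-V/def2-TZVP//B3LYP-D3(BJ)/def2-SVP in the gas phase and a -44.0 kcal/mol reaction energy in electronic energy between the separate, relaxed molecules of the two sides at ωB97X-D/def2-TZVP//B3LYP-D3(BJ)/def2-SVP in the gas phase.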